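`C[S@:5]([CH2:4][C:7](C(F)(F)F)=[CH2:9])=[O:6]`

The bond C9-O6 to be made and the bond C4-S5 to be broken are read from the labelled reaction `C[S@:5]([CH2:4][C:7](C(F)(F)F)=[CH2:9])=[O:6]>>C[S:5][O:6][CH2:9][C:7](C(F)(F)F)=[CH2:4]`. The step drawn here, read from left to right, is a [2,3]-sigmatropic rearrangement of an allylic sulfoxide or selenoxide (the Mislow-Evans type). The reactant is a sulfoxide: S5 bears a methyl group, a double bond to O6 and a single bond to the methylene carbon C4, and it is a stereocentre as drawn. C4 is joined to C7, which carries a trifluoromethyl group and a double bond to the methylene end C9. The product is a methyl sulfenate ester, in which S5 has two single bonds, one to its methyl group and one to O6, and O6 links S5 to C9. S5-O6 drops to a single bond and C9-C7 drops to a single bond, while C7-C4 rises to a double bond, with C4 as the methylene end of the product. At the saddle point the reacting atoms S5, O6, C9, C7 and C4 form a ring of five atoms. The barriers told here are electronic energies, all at B3LYP-D3(BJ)/def2-SVP; no structure was relaxed in a solvent model: each such model acts on the gas-phase geometries as they are; the zero of every barrier is the reactant at its lowest located minimum. This step's barrier stands at 13.3 kcal/mol in the gas phase and at 14.5 kcal/mol in a conductor-like polarizable continuum model of toluene: the change of medium shifts the barrier by +1.2 kcal/mol. Across the 157 steps counted in this class, the shifts centre on a median of +1.5 kcal/mol, with eight of ten inside +1.0 kcal/mol to +1.8 kcal/mol; this step, itself counted, lies within that span. Turning to a further step of this class, to get the barrier in the conductor-like model of toluene, add 1.5 kcal/mol to the one in the gas phase; the margin on that is 0.5 kcal/mol (so far does the span reach from its median); no error of a continuum model is in that margin, only the spread of the shift. On the present step 13.3 kcal/mol plus 1.5 kcal/mol comes out at 14.8 kcal/mol; the calculation in the conductor-like model of toluene gives 14.5 kcal/mol, so that 0.3 kcal/mol lies between the two, inside the margin; with nothing added the gap would be 1.2 kcal/mol. On the same geometries the more reliable ωB97M-V/def2-TZVP gives this step a gas-phase barrier of 25.1 kcal/mol.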